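The forecaster saw the structures, the bonds that change, the level, the medium and the question asked, and it saw no number of the calculation. The reaction as drawn is `COC(=O)[N-:2][N+:6](C)=[CH2:9].Clc1cccc([C:5]#[CH:3])c1>>COC(=O)[N:2]1[N:6](C)[CH2:9][C:5](c2cccc(Cl)c2)=[CH:3]1`. As drawn, from left to right, this step is a 1,3-dipolar cycloaddition of an azomethine imine to an alkyne. Partner A is `[CH2:9]=[N+:6](C)[N-:2]C(=O)OC`, which bears N2, N6 and C9, and partner B is `[CH:3]#[C:5]c1cccc(Cl)c1`, which bears C3 and C5.

In partner A the central N6 carries the methyl group and a formal positive charge. N6 is double-bonded to the methylene carbon C9 and single-bonded to N2, which carries a formal negative charge and the methoxycarbonyl group. In partner B the triple bond joins C5, which bears the chlorophenyl ring, to C3, which bears the hydrogen. Two bonds form, C9-C5 and N2-C3. C9-N6 drops to a single bond, and the triple bond C5-C3 ends as the ring double bond. The product holds a five-membered ring with two adjacent nitrogens.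

The forecaster reasoned that N2 would be the nucleophilic end of partner A. It thought the carbonyl next to N2 would temper that nucleophilicity. The forecaster judged the methylene carbon C9 to be the electrophilic end. The forecaster argued that the internal carbon C5 would be the nucleophilic site of the alkyne and that C3 would be the exposed, electrophilic-looking end; it was probably mistaken about C5, since the more nucleophilic carbon of an arylacetylene is usually the terminal one. The forecaster expected C9-C5 to run ahead of N2-C3 at the transition state. It guessed a definite length for each of the two bonds, with C9-C5 the shorter one. The forecaster expected a central transition state, neither early nor late. For the energy, the forecaster reasoned that carbamate stabilisation of the dipole and the loss of alkyne conjugation would raise the barrier. It reasoned that the exothermic ring formation would keep the barrier in bounds. It guessed one figure for the barrier above the complex of the two partners.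

The calculation locates a saddle point with a single imaginary frequency of 331i cm-1. The optimised structure has a C9-C5 distance of 2.39 Å at the transition state, and the forecast of 2.20 Å for C9-C5 proved 0.19 Å too short. The second new bond appears in the same structure with an N2-C3 distance of 2.12 Å; the forecast of 2.45 Å for N2-C3 proved 0.33 Å too long. For scale, the ring at the other end of the path has a C9-C5 distance of 1.52 Å at the product end of the path and an N2-C3 distance of 1.39 Å.

Distances alone leave open how far each bond has come. Charges are IAO charges and bond orders are Wiberg bond orders in the IAO basis, at B3LYP-D3(BJ)/def2-SVP. The saddle point carries a bond order of 0.24 for C9-C5 at the transition state and a bond order of 0.32 for N2-C3. The two multiple bonds of the partners stand at a bond order of 1.47 for C9-N6 and a bond order of 2.48 for C5-C3. C9-C5 has covered 23% of the way to its product bond order, and N2-C3 has covered 28% of the way to its product bond order. The forecast that C9-C5 would run ahead of N2-C3 does not hold. The two forming bonds have made 25% of their change in bond order on average. On the position of the saddle point along the path, the blind forecast that the transition state would be central does not hold: this is an early transition state.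

The course of the step can now be described. The path runs in one stage, and along the path N2-C3 and C9-C5 change together. At the transition state, N2-C3 and C9-C5 are about equally far along, with a synchronicity of 0.91 at the transition state. Within the motion across the saddle point, C9-C5 makes up 64% of the stretching of the two forming bonds in the imaginary mode, and N2-C3 makes up 36% of the stretching of the two forming bonds in the imaginary mode.

The frontier orbitals of the separate molecules come next. One side of the pairing has the HOMO of partner A at -6.0 eV at B3LYP-D3(BJ)/def2-SVP and the LUMO of partner A at -1.6 eV at B3LYP-D3(BJ)/def2-SVP. Opposite stand the HOMO of partner B at -6.7 eV at B3LYP-D3(BJ)/def2-SVP and the LUMO of partner B at -1.4 eV at B3LYP-D3(BJ)/def2-SVP. The gap from the HOMO of partner A to the LUMO of partner B at B3LYP-D3(BJ)/def2-SVP, 4.7 eV, is smaller than the gap from the HOMO of partner B to the LUMO of partner A at B3LYP-D3(BJ)/def2-SVP, 5.1 eV. In the charge balance of the saddle point, partner A has given up 0.10 e of charge at the transition state, and partner B has taken up 0.10 e of charge at the transition state.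

What remains is the energy of the step. Energies are given in electronic energy at ωB97M-V/def2-TZVP//B3LYP-D3(BJ)/def2-SVP in the gas phase and a barrier is counted from the complex of the two partners, unless something else is named. Between the two ends of the path the calculation gives a reaction energy that comes to -61.9 kcal/mol in electronic energy between the minima at the two ends of the path at ωB97M-V/def2-TZVP//B3LYP-D3(BJ)/def2-SVP in the gas phase. The continuum media enter at the geometry level. Going from the gas phase to the SMD (solvation model based on density) continuum model of toluene at B3LYP-D3(BJ)/def2-SVP, in electronic energy, raises the barrier, counted from the separated molecules, by 1.5 kcal/mol. Going from the gas phase to the SMD (solvation model based on density) continuum model of acetonitrile at B3LYP-D3(BJ)/def2-SVP, in electronic energy, raises the barrier, counted from the separated molecules, by 3.5 kcal/mol. The gas-phase climb from the complex is the last quantity to settle. With the saddle point and the minima on both sides kept as optimised at B3LYP-D3(BJ)/def2-SVP, the barrier in electronic energy above the complex of the two partners in the gas phase comes to 8.8 kcal/mol at B3LYP-D3(BJ)/def2-SVP, 12.7 kcal/mol at M06-2X/def2-TZVP, 6.6 kcal/mol at PBE0-D3(BJ)/def2-SVP, 8.9 kcal/mol at PBE0-D3(BJ)/def2-TZVP and 11.8 kcal/mol at ωB97M-V/def2-TZVP. The blind forecast of 19.0 kcal/mol for the barrier in electronic energy above the complex of the two partners at ωB97M-V/def2-TZVP//B3LYP-D3(BJ)/def2-SVP in the gas phase proved 7.2 kcal/mol too high.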